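`C=[C:1]([N:5]([C:4](C)=O)[NH2:8])[CH2:3]C`

What has to be made and broken at C3-H8, C3-C1 and N8-H8 in `C=[C:1]([N:5]([C:4](C)=O)[NH2:8])[CH2:3]C>>C[CH3:3].[H]/[N:8]=[N+:5](\[C:4](C)=O)[C-:1]=C`? In this step, as in every member of its class, a carbon-hydrogen bond forms, a carbon-carbon bond breaks, a hydrogen-nitrogen bond breaks and a nitrogen-nitrogen single bond becomes a double bond; the members are steps that start from one molecule, all from a public data set and recomputed here. The class takes in which changing bonds share an atom and leaves out all else in a structure; in size the members go up to 10 non-hydrogen atoms.

What does the reacting molecule carry at these atoms? In `C=[C:1]([CH2:3]C)[N:5]([NH2:8])[C:4](C)=O` the carbon C1 has a double bond to a terminal methylene, a single bond to the ethyl group through its methylene carbon C3, and a single bond to the nitrogen N5. N5 has three single bonds: to C1, to N8 and to the acetyl carbon C4. N8 is the end of an amino group and carries two hydrogens, one of them H8.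

How are the atoms that share H8 connected? C3 and N8 stand at the two ends of the chain C3, C1, N5, N8. At the saddle point five of the six named atoms, C3, H8, N8, N5 and C1, form a ring, and C4 lies outside it.

What comes out of the step? Two molecules do. C3, now bearing the former H8 in place of C1, belongs to ethane, `CC`. The other product, `[H]/[N:8]=[N+:5](/[C-:1]=C)[C:4](C)=O`, is new in its N5-N8 double bond: N5 bears a formal positive charge, and N8 bears one hydrogen. C1, bonded to N5 and doubly bonded to its methylene, bears a formal negative charge.

The two barriers told here count from the minimum at the reactant end of the path; in this class one molecule passes through the saddle point; all at B3LYP-D3(BJ)/def2-SVP, geometries and harmonic frequencies too, as an ideal gas at 298.15 K and 1 atm. The Gibbs free energy of activation is the electronic barrier plus the changes in zero-point energy and thermal enthalpy, plus the entropy term, which is minus the temperature times the change in entropy. The electronic barrier of this step, 94.1 kcal/mol, becomes 87.6 kcal/mol in free energy: the correction amounts to -6.5 kcal/mol. -0.7 kcal/mol is the entropy term by itself: translation and nearly all rotation of the single molecule carry through to the saddle point unchanged. The class is counted over 51 steps: their median correction is -5.5 kcal/mol, and four in five of them fall between -6.5 kcal/mol and -4.6 kcal/mol; the step told here lies at the lower end of that range. An estimate for a further step of the class: its electronic barrier with 5.5 kcal/mol taken off, give or take 1.0 kcal/mol; at least four counted steps in five bear that out. Checked on this step itself: 88.6 kcal/mol from the rule, 87.6 kcal/mol from the calculation, a distance of 1.0 kcal/mol, inside the margin.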